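Read as drawn, the reaction `c1ccc([N+:1](=[CH2:2])[O-:7])cc1.FC(F)C[C:5]#[CH:4]>>FC(F)C[C:5]1=[CH:4][O:7][N:1](c2ccccc2)[CH2:2]1` brings the nitrone `[CH2:2]=[N+:1]([O-:7])c1ccccc1` onto the terminal alkyne `[CH:4]#[C:5]CC(F)F`. The nitrone carbon C2 forms a new bond to the internal alkyne carbon C5, and the nitrone oxygen O7 forms a new bond to the terminal carbon C4. N1 carries a phenyl ring in both reactions. The second reaction uses the same nitrone with the alkyne `[CH:4]#[C:5]CF`. Here the methylene group on C5 bears one fluorine, and this reaction is the fluoro member. In the difluoromethyl member, that methylene group on C5 bears the difluoromethyl group instead. The fluorines stand on no reacting atom. The carbon that carries them is bonded to C5 in the fluoro member and separated from C5 by a methylene group in the difluoromethyl member.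

From these structures the forecaster reasoned, mistakenly, that the difluoromethyl group would withdraw electrons more strongly than the single fluorine, which on the methylene group is in fact the stronger inductive withdrawer. On that mistaken premise, it expected the alkyne orbitals to sit slightly lower in the difluoromethyl member. A more electron-poor alkyne should narrow the dominant frontier gap to the nitrone, and that should make the cycloaddition a little easier. The forecaster expected the intervening methylene to attenuate the effect. The forecaster concluded that the difluoromethyl member would have the marginally lower barrier and that the two barriers would count as the same.

The level is ωB97M-V/def2-TZVP//B3LYP-D3(BJ)/def2-SVP in the gas phase, the energies are given in electronic energy and a barrier is counted from the separated molecules, unless something else is named. The blind forecast that the two barriers would come out about the same does not hold: the barrier in electronic energy above the separated molecules at ωB97M-V/def2-TZVP//B3LYP-D3(BJ)/def2-SVP in the gas phase for the difluoromethyl member, 10.3 kcal/mol, is higher than that for the fluoro member, 8.5 kcal/mol. As to the size of the difference, the blind forecast of 0.5 kcal/mol for the gap between the two barriers in electronic energy above the separated molecules at ωB97M-V/def2-TZVP//B3LYP-D3(BJ)/def2-SVP in the gas phase came out 1.3 kcal/mol too small. Set member against member, the barrier in electronic energy above the separated molecules at ωB97M-V/def2-TZVP//B3LYP-D3(BJ)/def2-SVP in the gas phase of the difluoromethyl member lies 1.8 kcal/mol above that of the fluoro member.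

The transition states come next. The bond orders are of Wiberg's kind, in the IAO basis, at B3LYP-D3(BJ)/def2-SVP. In each member the reacting atoms N1, C2, C5, C4 and O7 form a ring of five atoms at the transition state. The varied group stands on C5. C2-C5 is the bond to take up now, and O7-C4 comes then. The saddle point of the difluoromethyl member shows C2-C5 at 2.20 Å and O7-C4 at 2.15 Å at the transition state of the difluoromethyl member. The saddle point of the fluoro member shows C2-C5 at 2.20 Å and O7-C4 at 2.11 Å at the transition state of the fluoro member. The two members are about the same in the C2-C5 distance, the share of its change in bond order that C2-C5 has made and the share of its change in bond order that O7-C4 has made, all at the transition state.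

Attention now moves to the terminal end of the alkyne, away from the varied group. There, O7-C4 at the transition state of the fluoro member, 2.11 Å, is shorter than that bond at the transition state of the difluoromethyl member, 2.15 Å. The progress of the two new bonds can be stated for one member: at the transition state of the fluoro member, C2-C5 and O7-C4 are about equally far along. On the position along the path, the transition state is early in both members.

Both paths end in a ring of five atoms, drawn as `FC(F)CC1=CON(c2ccccc2)C1` and `FCC1=CON(c2ccccc2)C1`. For the energy of the whole step, the reaction energy in electronic energy between the separate, relaxed molecules of the two sides at ωB97M-V/def2-TZVP//B3LYP-D3(BJ)/def2-SVP in the gas phase for the difluoromethyl member, -53.4 kcal/mol, is higher than that for the fluoro member, -55.5 kcal/mol. A second pair of barriers completes the comparison: the barrier in electronic energy above the separated molecules at B3LYP-D3(BJ)/def2-SVP in the gas phase for the fluoro member, 2.4 kcal/mol, is lower than that for the difluoromethyl member, 4.2 kcal/mol.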